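Three carbons carry the change in `F[C:3][F:4].COC(=O)O[C:6]#[C:1]c1ccccc1>>COC(=O)O[C:6]1=[C:1](c2ccccc2)[C@@:3]1(F)[F:4]`, and each bears a different group as drawn. C3, the carbene carbon, bears two fluorines, F4 among them. C6, one end of the alkyne, bears the oxygen of a methyl carbonate group, and C1, the other end, bears a phenyl ring. The step drawn here, read from left to right, is an addition of a singlet carbene to an alkyne (a cyclopropene forms).

The left side holds two molecules. One is difluorocarbene, `F[C:3][F:4]`, a single carbon with two bonds drawn to it. The other is `COC(=O)O[C:6]#[C:1]c1ccccc1`, an alkynyl methyl carbonate. The right side holds one molecule, `COC(=O)O[C:6]1=[C:1](c2ccccc2)[C:3]1(F)[F:4]`, with a three-membered ring made of C1, C3 and C6. Two bonds are new there: C3-C6 forms, and C3-C1 forms. C3-C6 ties the carbene carbon to the alkyne carbon that bears oxygen, and C3-C1 ties it to the alkyne carbon that bears the phenyl ring. C6-C1 is drawn as a triple bond on the left and as a double bond on the right, where it lies in the ring. No pair of atoms bonded on the left is parted on the right. C3 has two bonds on the left and four on the right. C6 and C1 each have two neighbours on the left and three on the right. Neither side of the drawing carries a formal charge.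

In this class two molecules become one; both reaction energies are differences between the separate, relaxed molecules of the two sides, product side less reactant side; the level is B3LYP-D3(BJ)/def2-SVP in the gas phase, for geometries and harmonic frequencies too. In electronic energy the reaction energy is -65.9 kcal/mol, with zero-point energy -62.0 kcal/mol: this step's correction comes to +3.9 kcal/mol. Joining two molecules into one turns part of their free motion into vibrations; each vibration holds zero-point energy even at absolute zero, and the product side carries more of that energy. Whatever the class, over 22,029 computed steps in which two molecules become one, the largest with 28 non-hydrogen atoms, +4.5 kcal/mol is the median correction, and from +3.4 kcal/mol to +5.6 kcal/mol lie four in five; without a class to go by, the estimate is the electronic reaction energy plus 4.5 kcal/mol, give or take 1.1 kcal/mol. That count is mostly of cycloadditions, though, and a whole class of any kind can lie outside its margin. Within the class, over 239 counted steps, the correction has its median at +3.7 kcal/mol; +3.4 kcal/mol to +3.9 kcal/mol holds four of five; the step told here stands at the upper end of that range. The reaction energy with zero-point energy of a further step of this class is estimated by its electronic reaction energy plus 3.7 kcal/mol, the margin being 0.3 kcal/mol (how far that range reaches from its median); a margin here is on the correction alone, not on the reaction energy's own accuracy. Worked on this step, the rule by the count of molecules gives -61.4 kcal/mol; computed: -62.0 kcal/mol; 0.6 kcal/mol apart, inside the count's margin of 1.1 kcal/mol. The class's rule on this step: -65.9 kcal/mol plus 3.7 kcal/mol gives -62.2 kcal/mol, 0.2 kcal/mol from the computed -62.0 kcal/mol, inside the class's margin of 0.3 kcal/mol; of the two the class's rule lands nearer. With the geometries unchanged, a better level, ωB97M-V/def2-TZVP, gives this step an electronic reaction energy of -59.8 kcal/mol.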